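You have a chlorine on one end of an open carbon chain and a phenyl ring on the other, and the step as drawn is this: `Cl/[CH:10]=[CH:3]/[CH:7]=[CH:11]\[CH:1]=[CH:8]/[CH2:6]c1ccccc1>>Cl[CH2:10]\[CH:3]=[CH:7]/[CH:11]=[CH:1]\[CH:8]=[CH:6]\c1ccccc1`. The step drawn here, read from left to right, is a [1,7]-sigmatropic hydrogen shift.

What sits at the reacting atoms? C10 is the chain end that bears the chlorine; it also carries one hydrogen and stands in a double bond to C3. C6 is the other chain end, a methylene carbon: it bears the phenyl ring, H6 and a second hydrogen, and it has a single bond to C8. Between these two ends lie C3, C7, C11, C1 and C8, each with one hydrogen and no other group, so the chain counts seven carbons. How are the double bonds placed in the reactant? Three of them alternate with single bonds along the chain: the one between C10 and C3 is drawn trans, the one between C7 and C11 is drawn cis, and the one between C1 and C8 is drawn cis.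

Which bonds change? The H6-C6 bond breaks and the H6-C10 bond forms. The three double bonds then change places along the chain. C3-C10 drops to a single bond, C11-C7 drops to a single bond and C8-C1 drops to a single bond. C7-C3 rises to a double bond, C1-C11 rises to a double bond and C6-C8 rises to a double bond.

What is new in the product? C10 is a methylene carbon bearing the chlorine, the former H6 and the hydrogen it had from the start. C6 bears the phenyl ring and one hydrogen. The double bond at C6 stands directly on that ring and is drawn trans, while the two others are drawn cis.

Both barriers are electronic energies in the gas phase, counted from the reactant at its lowest located minimum, on geometries from B3LYP-D3(BJ)/def2-SVP. From M06-2X/def2-TZVP to ωB97M-V/def2-TZVP this step's barrier goes from 25.8 kcal/mol to 26.7 kcal/mol: by +0.9 kcal/mol. That move has a median of +1.4 kcal/mol in its class (151 steps computed alike) and runs from +1.0 kcal/mol to +1.9 kcal/mol in eight of ten: this step lies under the lower end of that span. For a next step of this class computed alike: add the class's median to the barrier at M06-2X/def2-TZVP and allow for 0.5 kcal/mol: so near the sum came to the barrier at ωB97M-V/def2-TZVP in eight of ten or more of these steps. Tried on this step: 27.2 kcal/mol expected, 26.7 kcal/mol found at ωB97M-V/def2-TZVP: off by 0.5 kcal/mol, inside the allowance.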